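`CO[C:5]1=[CH:3][CH:2]=[CH:1]CC1.O=[N+]([O-])[C:7]#[C:8]C(F)(F)F`

Ring to keep my eye on: six reacting atoms, C5, C3, C2, C1, C7 and C8. As drawn: `CO[C:5]1=[CH:3][CH:2]=[CH:1]CC1.O=[N+]([O-])[C:7]#[C:8]C(F)(F)F>>CO[C@@:5]12CC[C@@H:1]([CH:2]=[CH:3]1)[C:7]([N+](=O)[O-])=[C:8]2C(F)(F)F`. As drawn, from left to right, this step is a Diels-Alder reaction with an alkyne as the dienophile.

Left side, molecule one: a cyclohexadiene, its carbocycle holding the double bonds C5-C3 and C2-C1, linked through the single bond C3-C2. A methoxy group sits on C5, and two methylene groups complete the ring between C1 and C5. Left side, molecule two: a small alkyne with the triple bond C7-C8, a nitro group on C7 and a trifluoromethyl group on C8.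

Right side: one bicyclic molecule. C5 and C1 are its bridgeheads, joined by three bridges of two atoms each: the two methylene groups, the pair C3 and C2, and the pair C7 and C8.

Two bonds form, both between carbons. C5-C8 forms, tying the methoxy-bearing carbon to the carbon with the trifluoromethyl group. C1-C7 forms, tying the carbon that bears a hydrogen to the carbon with the nitro group. C5-C3 drops to a single bond, and so does C2-C1. C3-C2 rises to a double bond. C7-C8, triple on the left, is drawn double on the right. No pair of atoms bonded on the left is parted on the right. C5 and C1 are both stereocentres in the product as drawn.

In this class two molecules become one; both reaction energies are taken between the separate, relaxed molecules of the two sides, the reactant side's energy being taken off the product side's; energies, geometries and harmonic frequencies alike come from B3LYP-D3(BJ)/def2-SVP, gas phase. This step's reaction energy: -64.7 kcal/mol in electronic energy, -60.7 kcal/mol with zero-point energy; the correction is +4.0 kcal/mol. Every vibration keeps some energy even at absolute zero, its zero-point energy; one molecule made from two has more vibrations than the two had together. For the 22,029 computed steps of whatever class in which two molecules become one, the largest with 28 non-hydrogen atoms, the correction has a median of +4.5 kcal/mol, and four in five lie between +3.4 kcal/mol and +5.6 kcal/mol; where no class is known, add 4.5 kcal/mol to the electronic reaction energy and keep a margin of 1.1 kcal/mol. That margin comes from the classes counted, most of them cycloadditions, and holds less often outside them. In this class by itself 121 steps are counted: a median correction of +4.5 kcal/mol, with four in five from +3.7 kcal/mol to +5.2 kcal/mol; this step's own correction lies inside that range. The class's rule gives a further step's reaction energy with zero-point energy as its electronic reaction energy plus 4.5 kcal/mol, give or take 0.8 kcal/mol (how far that range reaches from its median); both margins are on the correction between the two kinds of energy, neither on the level's own error. For this step the coarser estimate is -60.2 kcal/mol, the computed value -60.7 kcal/mol: 0.5 kcal/mol away, inside the coarser rule's margin of 1.1 kcal/mol. With the class's median instead, -64.7 kcal/mol plus 4.5 kcal/mol makes -60.2 kcal/mol, 0.5 kcal/mol away from the computed -60.7 kcal/mol, inside the class's margin of 0.8 kcal/mol; on this step neither rule is the closer.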